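`C[N+:5]([B-:6](F)(F)[CH2:3][C:1](c1ccoc1)=[CH2:9])=[CH2:8]`

Two bonds carry this step: C9-C8 has to be made and C3-B6 has to be broken, and you can see both in the reaction as drawn, `C[N+:5]([B-:6](F)(F)[CH2:3][C:1](c1ccoc1)=[CH2:9])=[CH2:8]>>C[N:5]([B:6](F)F)[CH2:8][CH2:9][C:1](c1ccoc1)=[CH2:3]`. The step drawn here, read from left to right, is a transfer of the allyl group from boron to the imine carbon within the adduct of an allylborane with an imine, over a ring of six, giving an aminoborane.

Read the left side with me. B6 carries two fluorine atoms and is bonded to N5 and to C3. N5 carries a methyl group and is doubly bonded to C8. N5 bears the positive formal charge and B6 the negative one. C3 is a methylene carbon joined to C1, and C1 holds the furan ring and a double bond to the methylene end C9. Go round the atoms in turn, C8, N5, B6, C3, C1, C9, and you can see that C9-C8 closes the ring.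

Now the right side. C3 has left boron, and C9 is joined to C8. C1-C3 rises to a double bond, C9-C1 drops to a single bond and N5-C8 drops to a single bond. Notice what that does to the allyl unit: the double bond has moved from C1 and C9 over to C1 and C3. B6 keeps its two fluorine atoms and stays bonded to N5, and neither atom carries a formal charge on this side. The furan ring is drawn alike on both sides.

Take the conventions now: the level is B3LYP-D3(BJ)/def2-SVP in the gas phase, the energies are given in electronic energy and a barrier is counted from the minimum at the reactant end of the path, unless something else is named. Bond orders are Wiberg bond orders in the IAO basis.

Stop on the path and look at C9-C8 and C3-B6: once 25% of the stretch of the path in which the bonds change lies behind, the electronic energy at B3LYP-D3(BJ)/def2-SVP in the gas phase has come to 7.1 kcal/mol above the minimum at the reactant end of the path; C9-C8 measures 2.42 Å (bond order 0.17), C3-B6 measures 1.71 Å (0.77).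

Where does the transition state lie? The transition state lies at 44% of the stretch of the path in which the bonds change. How high does it stand? The calculation gives a barrier of 10.2 kcal/mol at B3LYP-D3(BJ)/def2-SVP in the gas phase, in electronic energy, above the minimum at the reactant end of the path. Right beside it stands a barrier of 14.5 kcal/mol at ωB97M-V/def2-TZVP//B3LYP-D3(BJ)/def2-SVP in the gas phase, in electronic energy, above the minimum at the reactant end of the path. Is this transition state early or late? Early or late is judged here by the bond orders: on average the two forming and breaking bonds have come 39% of their way at the transition state (early under 40%, late over 60%), which makes it early; the place on the way, in per cent of the stretch, is a second measure.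

At that saddle point the reacting atoms form a ring of six in a boat shape, lying roughly as in the boat form of cyclohexane, and not as in its chair form. The path runs in one stage.

Now look again at C9-C8 and C3-B6: once 50% of the stretch of the path in which the bonds change lies behind, the electronic energy at B3LYP-D3(BJ)/def2-SVP in the gas phase has come to 9.7 kcal/mol above the minimum at the reactant end of the path; C9-C8 measures 2.00 Å (bond order 0.57), C3-B6 measures 1.88 Å (0.52).

At 50% of that stretch the path is not yet at its end: the energy there lies 34.6 kcal/mol above the minimum at the product end of the path. The step has a -24.9 kcal/mol reaction energy at B3LYP-D3(BJ)/def2-SVP in the gas phase, in electronic energy, between the minima at the two ends of the path.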